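Study notes on one step, starting with what sits on the reacting atoms in `COC/[C:1](=[N:7]\C)[O:3][c:4]1ccccc1>>COC[C:1]([N:7](C)[c:4]1ccccc1)=[O:3]`. On the left, C1 is the central carbon of a phenyl imidate. It carries a methoxymethyl group through that group's methylene carbon, a double bond to N7 and a single bond to O3. N7 bears a methyl group, and C1 is its one other neighbour. O3 links C1 to C4, and C4 is a ring carbon of a phenyl group. That ring bears nothing else: every other ring position is plain carbon with hydrogen. The ether oxygen of the side chain sits one atom out from the methylene carbon and stays outside the reacting atoms.

As drawn, from left to right, this step is a Chapman rearrangement.

Now the bookkeeping, read left to right. C4-N7 forms. C4-O3 breaks. Those are the two bonds the drawing makes and cuts, and both end at C4, so the phenyl group changes its attachment: it leaves O3 and lands on N7. The ring is drawn alike on both sides. The methyl group stays on N7, and the methoxymethyl group stays on C1.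

Around C1 the drawn bonds trade places. O3-C1 rises to a double bond. C1-N7 drops to a single bond. C1 keeps its three neighbours throughout: O3, N7 and the methylene carbon.

The right-hand structure is an amide, a methoxyacetamide. C1 is its carbonyl carbon and O3 its carbonyl oxygen, with C1 as the one neighbour left to O3. N7 goes from two neighbours to three and is now a tertiary amide nitrogen bearing C1, the methyl group and the phenyl group.

The atom to watch along the path is C4, the one carbon that swaps a bond to oxygen for a bond to nitrogen. How far have C4-N7 and C4-O3 come at the saddle point, and where does that place this step among the others of its class?

Energies are electronic, at B3LYP-D3(BJ)/def2-SVP in the gas phase, counted from the minimum at the reactant end of the path; how far a bond has come means the share made of its change in Wiberg bond order between the path's two ends. The step has a barrier of 40.6 kcal/mol and a reaction energy of -19.9 kcal/mol. The saddle point has C4-N7 at 1.85 Å (bond order 0.50) and C4-O3 at 1.72 Å (bond order 0.56). The 144 steps of its class, computed alike, have a median of 46% for how far the two forming and breaking bonds have come at the saddle point, and eight of ten lie between 45% and 47%; here it is 45% on the mean: this step lies at the lower edge of that span, within a point of its end. Of these steps the half with a reaction energy of -18.8 kcal/mol or under has its saddle points at a median of 46%, the other half at 46%: within a point of each other: in this class the two halves do not part; this step is of the more downhill half. Three classes, computed alike and ordered by their median reaction energies, each with that median and, behind it, the median of how far the bonds have come at its saddle points: 44 steps of the kind an uncatalysed four-centre hydrosilylation of a carbonyl group: -36.5 kcal/mol, 42%; this step's own class, 144 steps: -18.8 kcal/mol, 46%; 421 steps of the kind an azide-tetrazole ring closure: +1.0 kcal/mol, 36%. Within one point of the median of this step's class: there lie eight of ten or more of its steps, and so much a next step of the class has to allow for. At the more reliable ωB97M-V/def2-TZVP the median reaction energy for the azide-tetrazole ring closure would be about -5 kcal/mol in place of +1.0 kcal/mol, so over half of the steps counted for it are downhill, not uphill.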